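Notes to self on the fragmentation of `CCC(N)NC(=O)C#N`, labelled `C[CH2:4][CH:6](N)[NH:1][C:9](=O)C#N`. Start with what sits where. C6 is the carbon in the middle: it carries a free amino group, one hydrogen, the ethyl group through C4, and the amide nitrogen N1. N1 has one hydrogen and is bonded to the acyl carbon C9. C9 carries the carbonyl oxygen and the cyano group. C4 is the methylene carbon of the ethyl group, with a methyl group on its other side.

The products are `[H]/[N:1]=[CH:6]\N` and `C[CH2:4][C:9](=O)C#N`. Reading across: C4-C9 forms, C6-C4 breaks and N1-C9 breaks. C6-N1 rises to a double bond. The ethyl group therefore moves from C6 to C9, and the molecule comes apart into two fragments. The reacting atoms C4, C6, N1 and C9 form a ring of four atoms at the transition state.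

What would one expect from the structures alone? The forecaster reasoned that a saturated carbon moving across this linkage has no easy orbital route, so the migrating carbon would have to be partly bonded to two centres at once. It reasoned that the amino group on C6 would support the developing double bond to N1, so that the departure of C4 from C6 could begin before the bond to C9 takes shape. The forecaster thought that C9 would accept the arriving carbon into a tetrahedral-like arrangement, and that the amide bond would give way only as that arrangement tightens. From this it expected one transition state with two recognisable stages. The forecaster pictured the transition state as central, with C4 roughly midway between C6 and C9. The forecaster argued that the amide bond would be given up unassisted, so the barrier should be very high.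

Now along the computed path. Conventions, so I do not mix them up when I come back to this: barriers are counted from the minimum at the reactant end of the path; unless something else is named they are given in electronic energy, in the gas phase, at B3LYP-D3(BJ)/def2-SVP. Also, the bond orders are of Wiberg's kind, in the IAO basis.

At the reactant end of the stretch, the things to look at are the gap between C4 and C9 and the two bonds around it in the ring of reacting atoms. 1% into the stretch of the path in which the bonds change, the electronic energy at B3LYP-D3(BJ)/def2-SVP in the gas phase stands at 19.6 kcal/mol above the minimum at the reactant end of the path; C4-C9 is 2.83 Å long (bond order 0.00), C6-C4 is 1.57 Å long (0.96), N1-C9 is 1.40 Å long (1.08).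

Next stop is the top of the profile, where the same three bonds are worth checking again, one by one against the values above. 65% into that stretch the energy stands at 76.3 kcal/mol; C4-C9 is 2.13 Å long (bond order 0.39), C6-C4 is 2.45 Å long (0.23), N1-C9 is 1.49 Å long (0.84). Against the forecaster's guess of roughly midway, C4 here lies nearer to C9 than to C6.

The top of the path is a 76.3 kcal/mol barrier in electronic energy above the minimum at the reactant end of the path at B3LYP-D3(BJ)/def2-SVP in the gas phase. A single-point energy on the same geometries yields an 80.8 kcal/mol barrier in electronic energy above the minimum at the reactant end of the path at ωB97M-V/def2-TZVP//B3LYP-D3(BJ)/def2-SVP in the gas phase. On the height, the blind forecast of 62.0 kcal/mol for the barrier in electronic energy above the minimum at the reactant end of the path at B3LYP-D3(BJ)/def2-SVP in the gas phase lies 14.3 kcal/mol under the calculated value.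

Where does the saddle point sit among the bond changes? The blind forecast that the transition state would be central holds: judged by how far the bond changes have come, the transition state is central.

Do the two breaking bonds go at once or in sequence? In the calculation, along the path C6-C4 changes before N1-C9. For the overall shape of the path, the blind forecast that the path would run in two stages holds: the path runs in two stages through a single transition state, with no minimum between them.

That leaves the breaking bond at C6 against the forming bond at C9. The forecast that C6-C4 would change before C4-C9 along the path has the numbers leaning in its favour: they put C6-C4 ahead, though not by enough on every measure for a firm call.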